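Problem. The enal `C=CC=O` and the enamine `C/C=C\N` combine to a single product, `C=C[C@@H](C)[C@@H](N)C=O`, in the step `C=[CH:6][CH:3]=O.C/[CH:9]=[CH:5]\N>>C=[CH:6][C@@H:9](C)[C@@H:5](N)[CH:3]=O`. How high is the barrier of this step, and where does its transition state stand between the two sides? The convention for the answer: unless something else is named, an energy here is an electronic energy at B3LYP-D3/TZVP in the gas phase, and a barrier is counted from the separate reactants, each as the data set optimised it on its own. Bond orders and charges are ours, at B3LYP-D3(BJ)/def2-SVP on the geometries of the RGD1 data set; the energies are that set's own, at B3LYP-D3/TZVP; the set assigned the saddle point to this reaction with a trained classifier, and it reports no path followed from it at a DFT level.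

Solution. The structures are read before any number. In the enal, the aldehyde carbon C3 is bonded to the alkene carbon C6, which carries the terminal methylene group. In the enamine, C5 bears the amino group and C9 bears the methyl group, and a double bond joins the two. In the product, C5 and C9 stand between C3 and C6. So C5-C3 forms, C9-C6 forms, C3-C6 breaks, and C5-C9 drops to a single bond. The carbonyl group on C3 and the double bond from C6 to the methylene group are drawn alike on both sides. The four reacting atoms C3, C5, C9 and C6 make up a ring of four atoms at the transition state.

What does the cleavage of a carbon-carbon single bond cost here? The forecaster reasoned that breaking such a bond inside the conjugated enal should be expensive. It thought that the amino group would ease the cost by stabilising positive charge on the enamine carbons, but it expected the cleavage to dominate the barrier all the same. The calculation gives a barrier of 63.1 kcal/mol in electronic energy at B3LYP-D3/TZVP in the gas phase (above the separate reactants, each as the data set optimised it on its own). On the height of the barrier: the blind forecast of 42.0 kcal/mol for the barrier in electronic energy at B3LYP-D3/TZVP in the gas phase (above the separate reactants, each as the data set optimised it on its own) was 21.1 kcal/mol too low.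

The other side of the saddle point is the next question. Counting bonds in the drawn structures, two carbon-carbon single bonds are made at the price of one single bond and one pi bond. The calculation gives a reaction energy in electronic energy at B3LYP-D3/TZVP in the gas phase (between the molecules of the two sides, each as the data set optimised it on its own) that comes to -12.7 kcal/mol. For the back reaction it gives a reverse barrier of 75.7 kcal/mol in electronic energy at B3LYP-D3/TZVP in the gas phase (above the product as the data set optimised it on its own).

How far apart are the atoms of the two new bonds at the saddle point? The forecaster mistakenly reasoned that the amino group should make C5 the nucleophilic end of the enamine, though that end is in fact the far carbon, C9. It expected the bond from C5 to the carbonyl carbon to be the more developed of the two. It thought that the bond from C9 would still be long, since it pictured C6 as available only when its bond to C3 stretches. The geometry from the calculation has 1.67 Å for C5-C3 and 2.05 Å for C9-C6 and 1.66 Å for C3-C6 at the transition state. On the bond at the carbonyl carbon: the forecast of 2.05 Å for C5-C3 was 0.38 Å too long. On the bond at the methyl-bearing carbon: the forecast of 2.35 Å for C9-C6 was 0.30 Å too long.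

Lengths alone do not say what share of its change each bond has at the saddle point, and bond orders are the measure for that. Their definition: bond orders are Wiberg bond orders in the IAO basis and charges are IAO charges, at B3LYP-D3(BJ)/def2-SVP on the data set's geometries. The calculation finds that the bond order of C5-C3 at the transition state, 0.75, is larger than that of C9-C6, 0.37. The breaking bond appears as C3-C6 with a bond order of 0.74 at the transition state, and the former double bond of the enamine as C5-C9 with a bond order of 1.08. Expressed as shares, C5-C3 stands at 78% of its change in bond order, C9-C6 stands at 37% of its change in bond order, and C3-C6 stands at 31% of its change in bond order. For the two new bonds, at the transition state, C5-C3 is further along than C9-C6. The position of the transition state is judged from all three bonds: on average the three forming and breaking bonds stand at 49% of their change in bond order at the transition state.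

The answer: a barrier of 63.1 kcal/mol in electronic energy at B3LYP-D3/TZVP in the gas phase (above the separate reactants, each as the data set optimised it on its own); a central transition state.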